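A: Start with the ring as drawn, `CC[c:3]1o[n:8][c:5](N)[cH:9]1`. C3 carries the ethyl group and is bonded to the ring oxygen. N8 sits on the other side of that same oxygen. C5 bears the amino group, and C9 is the methine carbon between C3 and C5.

B: And the product?

A: `CC[C:3]12O[N:8]1[C:5](N)=[CH:9]2`. The only bond newly drawn is C3-N8, which forms across the five-membered ring. That closes a three-membered ring of C3, the oxygen and N8. It shares the C3-N8 edge with a four-membered ring made of C3, N8, C5 and C9. Nothing leaves the molecule.

B: What would one expect from that alone?

A: The forecaster reasoned that the delocalized five-membered ring would be destroyed. It thought that C3 would have to turn into a tetrahedral bridgehead and that N8 would become a pyramidal one. The oxygen was expected to act as a hinge pinched to a very acute angle. The forecaster concluded that the product should be strongly destabilized and that the barrier should be very high.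

B: And the position of the saddle point?

A: The forecaster argued that the transition state should look like the product, with the new bond expected to be largely made there. It reasoned that the path should run as a single continuous stage, since only one bond forms and every other change would be coupled to it.

B: Then let us walk the path. Conventions before anything else.

A: For everything that comes, energies are given in electronic energy at B3LYP-D3(BJ)/def2-SVP in the gas phase, unless something else is named, and a barrier is counted from the minimum at the reactant end of the path. Also, the bond orders are of Wiberg's kind, in the IAO basis.

B: Where do C3 and N8 stand near the start of the stretch?

A: The calculation gives this for the pair: at 7% of the stretch of the path in which the bonds change the electronic energy at B3LYP-D3(BJ)/def2-SVP in the gas phase is 87.3 kcal/mol above the minimum at the reactant end of the path, with C3-N8 at 1.94 Å (bond order 0.23).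

B: Where along the stretch is the top?

A: By the calculation, the transition state lies at 24% of the stretch of the path in which the bonds change. On the position: the blind forecast that the transition state would be late does not hold: judged by how far the bond changes have come, the transition state is early.

B: How high is that top?

A: The calculation gives a barrier in electronic energy above the minimum at the reactant end of the path at B3LYP-D3(BJ)/def2-SVP in the gas phase that comes to 89.4 kcal/mol. On the same geometries the second method gives a barrier in electronic energy above the minimum at the reactant end of the path at ωB97M-V/def2-TZVP//B3LYP-D3(BJ)/def2-SVP in the gas phase that comes to 86.2 kcal/mol.

B: Against the blind number?

A: On the height: the blind forecast of 70.0 kcal/mol for the barrier in electronic energy above the minimum at the reactant end of the path at B3LYP-D3(BJ)/def2-SVP in the gas phase lies 19.4 kcal/mol under the calculated value.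

B: Beyond the top, I want to see the C3-N8 contact again in the middle of the stretch.

A: There, at 50% of the stretch of the path in which the bonds change the electronic energy at B3LYP-D3(BJ)/def2-SVP in the gas phase is 86.1 kcal/mol above the minimum at the reactant end of the path, with C3-N8 at 1.75 Å (bond order 0.66).

B: Is there any second episode on the way to the bicycle?

A: On the shape of the path: the blind forecast that the path would run in one stage holds: the path has a single stage.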